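How high is the barrier on each of the two paths, exo and endo, by which `[CH2:3]=[CH:4]/[CH:7]=[CH:8]/OC(C)=O` adds to `CN1C(=O)[CH:6]=[CH:5]C1=O`, and how do their transition states differ?

Start with the drawn structures. The diene chain runs C8, C7, C4, C3; C8 carries the acetoxy group through oxygen, and the other end, C3, is a plain methylene. The other molecule is a five-membered imide ring with a methyl group on nitrogen, and its alkene carbons C5 and C6 each stand next to a carbonyl carbon.

Labelled for the exo path, the reaction is `CC(=O)O/[CH:8]=[CH:7]/[CH:4]=[CH2:3].CN1C(=O)[CH:6]=[CH:5]C1=O>>CC(=O)O[C@H:8]1[CH:7]=[CH:4][CH2:3][C@@H:6]2C(=O)N(C)C(=O)[C@H:5]12`. Two bonds form, C3-C6 and C8-C5, and C4-C7 rises to a double bond, while C3-C4, C7-C8 and C6-C5 each drop to a single bond. The endo path changes the same bonds, and on both paths the reacting atoms form a ring of six atoms at the transition state. The two paths differ in name, and their products, `CC(=O)O[C@H:8]1[CH:7]=[CH:4][CH2:3][C@@H:6]2C(=O)N(C)C(=O)[C@H:5]12` and `CC(=O)O[C@@H:8]1[CH:7]=[CH:4][CH2:3][C@@H:6]2C(=O)N(C)C(=O)[C@@H:5]21`, differ in the configuration drawn at C8.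

From these structures the forecaster reasoned that the endo arrangement would bring the two carbonyl carbons into contact with the inner diene carbons C4 and C7. It reasoned that the exo arrangement would lose these contacts. The forecaster thought that the acetoxy oxygen would also attract the imide framework on the endo path. The forecaster argued that the acetoxy group should disfavour the endo approach only mildly. The forecaster expected that the endo path would have the lower barrier, and it guessed a definite gap between the two.

Unless something else is named, an energy here is an electronic energy at ωB97M-V/def2-TZVP on geometries from B3LYP-D3(BJ)/def2-SVP in the gas phase, and a barrier is counted from the separated molecules. The blind forecast that the endo path would have the lower barrier holds: the barrier in electronic energy above the separated molecules at ωB97M-V/def2-TZVP//B3LYP-D3(BJ)/def2-SVP in the gas phase on the exo path, 12.3 kcal/mol, is higher than that on the endo path, 8.4 kcal/mol. On the size of the difference, the blind forecast of 2.0 kcal/mol for the gap by which the endo path would lie below the other, both barriers taken in electronic energy above the separated molecules at ωB97M-V/def2-TZVP//B3LYP-D3(BJ)/def2-SVP in the gas phase, came out 1.9 kcal/mol too small, which counts as a hit.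

In the calculation, the barrier in electronic energy above the separated molecules at ωB97M-V/def2-TZVP//B3LYP-D3(BJ)/def2-SVP in the gas phase of the endo path lies 3.9 kcal/mol below that of the exo path. Read from these barriers, the endo path is favoured over the exo path, of the paths computed. For a second look at the two paths, the barrier in electronic energy above the separated molecules at B3LYP-D3(BJ)/def2-SVP in the gas phase on the endo path, 0.8 kcal/mol, is lower than that on the exo path, 4.7 kcal/mol. The products come next: the reaction energy in electronic energy between the separate, relaxed molecules of the two sides at ωB97M-V/def2-TZVP//B3LYP-D3(BJ)/def2-SVP in the gas phase on the exo path, -48.5 kcal/mol, is higher than that on the endo path, -50.8 kcal/mol.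

Next come the transition states themselves. The transition state is early in both paths. The bond orders are of Wiberg's kind, in the IAO basis, at B3LYP-D3(BJ)/def2-SVP. The two paths are about the same in the share of its change in bond order that C3-C6 has made and the share of its change in bond order that C8-C5 has made, all at the transition state. What remains to compare is the length of each new bond. Inside each structure the two new bonds have distinct lengths: C3-C6 at the exo transition state, 2.20 Å, is shorter than C8-C5, 2.37 Å, and C3-C6 at the endo transition state, 2.14 Å, is shorter than C8-C5, 2.42 Å. Across the two paths, C3-C6 at the exo transition state, 2.20 Å, is longer than that bond at the endo transition state, 2.14 Å, and C8-C5 at the exo transition state, 2.37 Å, is shorter than that bond at the endo transition state, 2.42 Å.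

Does the C3-C6 distance go along with the barrier here?

In this pair the lower barrier in electronic energy above the separated molecules at ωB97M-V/def2-TZVP//B3LYP-D3(BJ)/def2-SVP in the gas phase goes with the shorter C3-C6 distance at the transition state.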